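`Cl[C:2](CCC/[CH:6]=[CH:7]/[CH:1]=[CH2:8])=[CH2:4]`

In the reactant, C2 bears a chlorine atom and a double bond to the methylene end C4, and a chain of three methylene groups links C2 to C6. C6 belongs to a pair of conjugated double bonds, C7-C6 and C8-C1, with C8 as a methylene end. The reaction as drawn is `Cl[C:2](CCC/[CH:6]=[CH:7]/[CH:1]=[CH2:8])=[CH2:4]>>Cl[C@@:2]12CCC[C@@H:6]1[CH:7]=[CH:1][CH2:8][CH2:4]2`. The step drawn here, read from left to right, is an intramolecular Diels-Alder reaction. C8-C4 and C6-C2 form as new bonds. C8-C1, C7-C6 and C4-C2 each drop to a single bond, and C1-C7 rises to a double bond. The product holds a five-membered ring fused to a six-membered ring, and chlorine sits on a fusion carbon. The transition state on this path has a cis ring fusion.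

The forecaster reasoned that the chlorine on C2 would do little to lower the barrier. The forecaster assumed that the step would rely on being intramolecular and on a normal concerted pathway. It expected the barrier to stand above that of a simple addition of a diene to an alkene because the short chain must fold over the diene. The forecaster reasoned that trading two pi bonds for two sigma bonds should be strongly downhill, and that the new five-membered ring and the chlorine-bearing fusion carbon should temper that gain.

Unless the sentence names something else, read every energy as electronic energy at ωB97M-V/def2-TZVP on geometries from B3LYP-D3(BJ)/def2-SVP in the gas phase and every barrier as measured from the reactant at its lowest located minimum. The climb to the saddle point comes to a barrier of 26.8 kcal/mol at ωB97M-V/def2-TZVP//B3LYP-D3(BJ)/def2-SVP in the gas phase, in electronic energy, above the reactant at its lowest located minimum. The blind forecast of 27.0 kcal/mol for the barrier in electronic energy above the reactant at its lowest located minimum at ωB97M-V/def2-TZVP//B3LYP-D3(BJ)/def2-SVP in the gas phase lies 0.2 kcal/mol over the calculated value and counts as a hit.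

The vibrations enter first through zero-point energy, which leads to a barrier of 27.7 kcal/mol at ωB97M-V/def2-TZVP//B3LYP-D3(BJ)/def2-SVP in the gas phase, in electronic energy with zero-point energy, above the reactant at its lowest located minimum. Enthalpy comes next, with a barrier of 26.2 kcal/mol at ωB97M-V/def2-TZVP//B3LYP-D3(BJ)/def2-SVP in the gas phase, in enthalpy, above the reactant at its lowest located minimum. Free energy then comes in at a barrier of 31.2 kcal/mol at ωB97M-V/def2-TZVP//B3LYP-D3(BJ)/def2-SVP in the gas phase, in free energy (harmonic, 1 atm), above the reactant at its lowest located minimum. The treatment of low modes after Grimme gives each vibration an entropy between that of a harmonic oscillator and that of a free rotor, closer to the rotor the softer the vibration, while zero-point energy and enthalpy stay harmonic. The same saddle point then carries a barrier of 29.9 kcal/mol at ωB97M-V/def2-TZVP//B3LYP-D3(BJ)/def2-SVP in the gas phase, in free energy (low modes after Grimme, 1 atm), above the reactant at its lowest located minimum. The other standard state yields a barrier of 31.2 kcal/mol at ωB97M-V/def2-TZVP//B3LYP-D3(BJ)/def2-SVP in the gas phase, in free energy (harmonic, 1 M), above the reactant at its lowest located minimum, and with the Grimme treatment a barrier of 29.9 kcal/mol at ωB97M-V/def2-TZVP//B3LYP-D3(BJ)/def2-SVP in the gas phase, in free energy (low modes after Grimme, 1 M), above the reactant at its lowest located minimum.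

The choice of level is the remaining variable. On the geometries optimised at B3LYP-D3(BJ)/def2-SVP, the saddle point's and those of the minima on both sides, the barrier in electronic energy above the reactant at its lowest located minimum in the gas phase comes to 21.0 kcal/mol at B3LYP-D3(BJ)/def2-SVP, 23.3 kcal/mol at M06-2X/6-31G(d), 26.2 kcal/mol at M06-2X/def2-TZVP, 25.1 kcal/mol at ωB97X-D/def2-SVP and 26.8 kcal/mol at ωB97M-V/def2-TZVP. Set against the geometries' own level, from B3LYP-D3(BJ)/def2-SVP to M06-2X/6-31G(d)//B3LYP-D3(BJ)/def2-SVP the barrier, counted from the reactant at its lowest located minimum, rises by 2.3 kcal/mol; both barriers are in electronic energy in the gas phase. Likewise, from B3LYP-D3(BJ)/def2-SVP to M06-2X/def2-TZVP//B3LYP-D3(BJ)/def2-SVP the barrier, counted from the reactant at its lowest located minimum, rises by 5.2 kcal/mol; both barriers are in electronic energy in the gas phase. On the same reference, from B3LYP-D3(BJ)/def2-SVP to ωB97X-D/def2-SVP//B3LYP-D3(BJ)/def2-SVP the barrier, counted from the reactant at its lowest located minimum, rises by 4.1 kcal/mol; both barriers are in electronic energy in the gas phase.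

The step has a -38.8 kcal/mol reaction energy at ωB97M-V/def2-TZVP//B3LYP-D3(BJ)/def2-SVP in the gas phase, in electronic energy, between the reactant and the product, each at its lowest located minimum. The blind forecast of -40.0 kcal/mol for the reaction energy in electronic energy between the reactant and the product, each at its lowest located minimum at ωB97M-V/def2-TZVP//B3LYP-D3(BJ)/def2-SVP in the gas phase lies 1.2 kcal/mol under the calculated value and counts as a hit. The path shows a -41.7 kcal/mol reaction energy at ωB97M-V/def2-TZVP//B3LYP-D3(BJ)/def2-SVP in the gas phase, in electronic energy, between the minima at the two ends of the path. The calculation also finds a -37.7 kcal/mol reaction energy at B3LYP-D3(BJ)/def2-SVP in the gas phase, in electronic energy, between the minima at the two ends of the path.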